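`C1CC(C[CH2:4][N+:7]#[C-:2])C1`

One bond has to be made and one has to be broken: C4-C2 forms and C4-N7 breaks. Nothing else in the drawing changes its partners. The starting material is `C1CC(C[CH2:4][N+:7]#[C-:2])C1` and the product is `C1CC(C[CH2:4][C:2]#[N:7])C1`.

Read the starting material from the end of the chain. C2 carries the formal minus charge, N7 carries the formal plus charge, and the two atoms are held by a triple bond. N7 sits on the methylene carbon C4. C4 is joined to a second methylene carbon, and that carbon is joined to a four-membered carbon ring. In the product, C2 and N7 are still triply bonded and both formal charges are gone. C4 now holds C2, and N7 stands at the end of the chain. The ring and the second methylene carbon keep the same connections on both sides of the arrow.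

As drawn, from left to right, this step is a rearrangement of an isocyanide to a nitrile.

Anyone planning this step has a short list of open questions. How high is the barrier? Where on the path does the transition state lie? How far has each bond come at a given point? Does the path run through one stage or through several? And what is the energy difference between the two ends?

To follow the change, I want two things at each point: the distance from C4 to each of its two partners, and how much bond remains in each case. By bond order is meant the Wiberg bond order in the IAO basis. One convention holds for what comes next: barriers are counted from the minimum at the reactant end of the path; unless something else is named they are given in electronic energy, in the gas phase, at B3LYP-D3(BJ)/def2-SVP.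

The place to look is C4, with C2 on one side and N7 on the other. In the calculation, at 27% of the stretch of the path in which the bonds change the electronic energy at B3LYP-D3(BJ)/def2-SVP in the gas phase is 33.0 kcal/mol above the minimum at the reactant end of the path, with C4-C2 at 2.07 Å (bond order 0.20), C4-N7 at 1.61 Å (0.77).

Now for the top of the climb. Where does it lie? The transition state lies at 57% of the stretch of the path in which the bonds change. Judged by how far the bond changes have come, the transition state is central. The same atoms around C4 are what to look at there: at 57% of the stretch of the path in which the bonds change the electronic energy at B3LYP-D3(BJ)/def2-SVP in the gas phase is 43.3 kcal/mol above the minimum at the reactant end of the path, with C4-C2 at 1.82 Å (bond order 0.53), C4-N7 at 1.87 Å (0.44).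

How high is that top? The calculation arrives at a barrier in electronic energy above the minimum at the reactant end of the path at B3LYP-D3(BJ)/def2-SVP in the gas phase that comes to 43.3 kcal/mol. Beside it stands a barrier in electronic energy above the minimum at the reactant end of the path at ωB97M-V/def2-TZVP//B3LYP-D3(BJ)/def2-SVP in the gas phase that comes to 37.7 kcal/mol.

Where does each bond reach the midpoint of its change? Here C4-C2 is half changed at 58% of the stretch of the path in which the bonds change, and C4-N7 is half changed at 51% of that stretch. And how many stages does the path run through? Along the path the bonds change in one stage.

Then comes the far side of the top, and the two partners of C4 are again the thing to look at. At 98% of the stretch of the path in which the bonds change the electronic energy at B3LYP-D3(BJ)/def2-SVP in the gas phase is 18.4 kcal/mol above the minimum at the reactant end of the path, with C4-C2 at 1.55 Å (bond order 0.97), C4-N7 at 2.25 Å (0.06). At 98% of that stretch the path is not yet at its end: the energy there lies 38.4 kcal/mol above the minimum at the product end of the path. For the whole step the calculation gives a reaction energy in electronic energy between the minima at the two ends of the path at B3LYP-D3(BJ)/def2-SVP in the gas phase that comes to -20.0 kcal/mol.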